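Here is what the forecaster had on the board, and all it had: `O=c1o[cH:7][cH:5][cH:6][cH:1]1.COC(=O)[C:4](Br)=[CH2:8]>>COC(=O)[C@:4]1(Br)[C@H:7]2OC(=O)[C@H:1]([CH:6]=[CH:5]2)[CH2:8]1`. The forecaster thought of the ring on the left straight away: its four carbons would act as the diene. The forecaster reasoned that the carbonyl and the ring oxygen would be tied into the conjugated system, and it expected an electron-poor diene. As drawn, from left to right, this step is a Diels-Alder reaction of a 2-pyrone with an alkene. Partner A is `O=c1[cH:1][cH:6][cH:5][cH:7]o1`, which bears C1, C5, C6 and C7, and partner B is `[CH2:8]=[C:4](Br)C(=O)OC`, which bears C4 and C8.

Let us read the drawing before we go on. C1 sits next to the ring carbonyl and C7 next to the ring oxygen. C4 bears the bromine and the ester group, and C8 is the bare methylene end. Two bonds form, C1-C8 and C7-C4. Inside the ring, C1-C6 drops to a single bond, C5-C7 drops to a single bond, and C6-C5 rises to a double bond. On the alkene, C8-C4 drops to a single bond.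

The forecaster expected a barrier above that of a simple hydrocarbon diene, even against an activated partner. It thought partner B would be strongly polarized, with the largest coefficient of the empty orbital on C8. The forecaster concluded that C1-C8 should be noticeably shortened at the transition state. C7-C4 should stay clearly longer, held back by the two groups on C4 and by a weaker orbital match there. The forecaster pictured a transition state neither early nor late.

Now we turn to the calculation, which locates a saddle point with a single imaginary frequency of 519i cm-1. Let us measure the two new bonds there. The structure has C1-C8 measuring 2.04 Å at the transition state. The forecast of 2.15 Å for C1-C8 was 0.11 Å too long, which counts as a hit. The other new bond comes out with C7-C4 measuring 2.36 Å, and the forecast of 2.70 Å for C7-C4 was 0.34 Å too long. For scale, we set beside these C1-C8 measuring 1.56 Å at the product end of the path and C7-C4 measuring 1.55 Å.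

Next we ask how far each bond has come. The charges are IAO charges and the bond orders are of Wiberg's kind, in the IAO basis, at B3LYP-D3(BJ)/def2-SVP. At the saddle point we read a C1-C8 bond order of 0.49 at the transition state and a C7-C4 bond order of 0.29. Put as progress, C1-C8 has made 51% of its change in bond order, and C7-C4 has made 30% of its change in bond order. At the transition state, C7-C4 is less advanced than C1-C8. Within the ring of partner A we write down a C6-C5 bond order of 1.49 at the transition state, a C1-C6 bond order of 1.30 and a C5-C7 bond order of 1.37. On the side of partner B sits a C8-C4 bond order of 1.38. Turning to the motion of the saddle point, C1-C8 makes up 65% of the stretching of the two forming bonds in the imaginary mode, and C7-C4 makes up 35% of the stretching of the two forming bonds in the imaginary mode. Between the partners, partner A has given up 0.10 e of charge at the transition state, and partner B has taken up 0.10 e of charge at the transition state. On average the two forming bonds stand at 41% of their change in bond order at the transition state. The blind forecast that the transition state would be central holds: this is a central transition state. Along the path the bonds change in one stage.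

That leaves the energies. Unless something else is named, an energy here is a free energy (low modes after Grimme, 1 M) at ωB97M-V/def2-TZVP on geometries from B3LYP-D3(BJ)/def2-SVP in the gas phase and a barrier is counted from the complex of the two partners. The step as a whole comes out at a reaction energy of -18.6 kcal/mol between the minima at the two ends of the path, in free energy (low modes after Grimme, 1 M) at ωB97M-V/def2-TZVP//B3LYP-D3(BJ)/def2-SVP in the gas phase. And how high is the climb on the way there? One set of structures, the saddle point and the minima on both sides as optimised at B3LYP-D3(BJ)/def2-SVP, gives a barrier in free energy (low modes after Grimme, 1 M) above the complex of the two partners in the gas phase of 23.7 kcal/mol at B3LYP-D3(BJ)/def2-SVP, 23.9 kcal/mol at M06-2X/6-31G(d), 26.4 kcal/mol at M06-2X/def2-TZVP, 26.3 kcal/mol at ωB97X-D/def2-SVP and 26.5 kcal/mol at ωB97M-V/def2-TZVP. The blind forecast of 27.0 kcal/mol for the barrier in free energy (low modes after Grimme, 1 M) above the complex of the two partners at ωB97M-V/def2-TZVP//B3LYP-D3(BJ)/def2-SVP in the gas phase was 0.5 kcal/mol too high, which counts as a hit.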